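Two rival paths start from the same two molecules, the diene `C[C:6]([CH:3]=[CH2:1])=[CH2:2]` and the thioketone `C[C:7](C)=[S:9]`. The diene has two methylene ends: C1, joined to C3, and C2, joined to C6, the inner carbon that carries a methyl group. The thioketone offers C7, which bears two methyl groups, and S9, joined to C7 by a double bond. What differs between the paths is which end of the diene meets which atom of the thioketone.

On the sulfur near inner substituent path, drawn as `C[C:6]([CH:3]=[CH2:1])=[CH2:2].C[C:7](C)=[S:9]>>C[C:6]1=[CH:3][CH2:1][C:7](C)(C)[S:9][CH2:2]1`, C1-C7 and C2-S9 form, giving `C[C:6]1=[CH:3][CH2:1][C:7](C)(C)[S:9][CH2:2]1`. On the sulfur far from inner substituent path the pairing is crossed: C2-C7 and C1-S9 form in `C[C:6]([CH:3]=[CH2:1])=[CH2:2].C[C:7](C)=[S:9]>>C[C:6]1=[CH:3][CH2:1][S:9][C:7](C)(C)[CH2:2]1`, giving `C[C:6]1=[CH:3][CH2:1][S:9][C:7](C)(C)[CH2:2]1`. Each product is a six-membered ring with one sulfur and one carbon-carbon double bond. In the product of the sulfur near inner substituent path, C2 links S9 to C6; in that of the sulfur far from inner substituent path, C1 and C3 link S9 to C6 on one side of the ring, and C7 and C2 on the other. On either path C3-C6 rises to a double bond, while C1-C3, C6-C2 and C7-S9 each drop to a single bond.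

The discussion here rests on computed structures and energies alone, and several questions are open. How far have the new bonds come at each transition state? Does one of them run ahead of its partner? How high is each barrier, and can the two paths be told apart by it? Do the two ring products differ in energy?

The progress of each bond needs a scale, and here the bond orders are of Wiberg's kind, in the IAO basis, at B3LYP-D3(BJ)/def2-SVP. The optimised saddle point of the near path has lengths of 2.29 Å for C1-C7 and 2.51 Å for C2-S9 at the transition state of the sulfur near inner substituent path. In terms of bond order, C1-C7 has covered 33% of the way to its product bond order, and C2-S9 has covered 33% of the way to its product bond order.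

Turning to the rival path, the calculation locates a saddle point with lengths of 2.26 Å for C2-C7 and 2.56 Å for C1-S9 at the transition state of the sulfur far from inner substituent path. For its bond orders, C2-C7 has covered 35% of the way to its product bond order, and C1-S9 has covered 32% of the way to its product bond order.

How high are the two barriers? As a convention for what comes next, unless something else is named, barriers are counted from the separated molecules and given in electronic energy, in the gas phase, at ωB97M-V/def2-TZVP//B3LYP-D3(BJ)/def2-SVP. Set side by side, the barrier in electronic energy above the separated molecules at ωB97M-V/def2-TZVP//B3LYP-D3(BJ)/def2-SVP in the gas phase on the sulfur near inner substituent path, 15.4 kcal/mol, and that on the sulfur far from inner substituent path, 14.7 kcal/mol, are about the same. Expressed as a gap, the barrier in electronic energy above the separated molecules at ωB97M-V/def2-TZVP//B3LYP-D3(BJ)/def2-SVP in the gas phase of the sulfur far from inner substituent path and that of the sulfur near inner substituent path lie 0.7 kcal/mol apart, which counts as about the same. For the choice between the paths, the sulfur far from inner substituent path and the sulfur near inner substituent path lie too close to name a winner.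

Two questions on the transition states themselves remain. Where do they stand along the reaction coordinate? The transition state is early in both paths. And how do the two new bonds of the near path stand against each other? C2-S9 and C1-C7 are about equally far along at the transition state of the sulfur near inner substituent path.

The ring products come next. The reaction energy in electronic energy between the separate, relaxed molecules of the two sides at ωB97M-V/def2-TZVP//B3LYP-D3(BJ)/def2-SVP in the gas phase on the sulfur near inner substituent path, -40.2 kcal/mol, and that on the sulfur far from inner substituent path, -40.4 kcal/mol, are about the same.

A second pair of barriers belongs beside the main pair: the barrier in electronic energy above the separated molecules at B3LYP-D3(BJ)/def2-SVP in the gas phase on the sulfur near inner substituent path, 8.7 kcal/mol, and that on the sulfur far from inner substituent path, 8.1 kcal/mol, are about the same.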